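Start with the groups on the reacting atoms in `C=[C:6]([O:7]C)[C:2](C)=[CH2:9]>>C=[C:6]=[C:2](C)[CH2:9][O:7]C`. The steps of one class all share one pattern of changing bonds between the same elements; in this step a carbon-oxygen bond forms, a carbon-oxygen bond breaks, a carbon-carbon single bond becomes a double bond and a carbon-carbon double bond becomes a single bond; the members are steps that start from one molecule, taken from two public data sets and computed anew. The sorting looks at the changing bonds and at which of them share an atom, at nothing beyond in the molecule; the members hold up to 10 non-hydrogen atoms. What do you see in the reactant? It is a chain of four carbons with a double bond at each end, and both inner carbons carry a substituent. C6 bears a methoxy group through O7, and its double bond runs to a methylene end that lies outside the labelled atoms. O7 links C6 to a methyl carbon, and that carbon carries no label. Next to C6 stands C2, joined to it by a single bond. C2 bears a methyl group and a double bond to C9, the other methylene end. Now read across to the product. Which bonds change, and between which atoms? C6-O7 breaks and C9-O7 forms, a new bond that places the methoxy oxygen on C9, two bonds along the chain from C6. C2-C9 drops to a single bond, and C6-C2 rises to a double bond. What shape do the reacting atoms take at the saddle point? There, C6, C2, C9 and O7 form a ring of four atoms. And what is new in the product? It is an allene: C6 now bears two double bonds, one to C2 and one to its methylene end, and C9 is a methylene carbon bonded to C2 and O7. One level throughout, B3LYP-D3(BJ)/def2-SVP, geometries and harmonic frequencies included; 298.15 K, an ideal gas at 1 atm; in this class one molecule passes through the saddle point; each barrier is taken from the minimum at the reactant end of the path. To the electronic barrier are added the changes in zero-point energy and thermal enthalpy and the entropy term, which is minus the temperature times the change in entropy. The electronic barrier of this step, 80.5 kcal/mol, becomes 77.0 kcal/mol in free energy: the correction amounts to -3.5 kcal/mol. By itself the entropy term is -0.5 kcal/mol: on one molecule's way to the saddle point, translation and nearly all rotation stay as they were. The class is counted over 284 steps: their median correction is -2.2 kcal/mol, and four in five of them fall between -3.3 kcal/mol and -0.7 kcal/mol; the step told here lies under that range. The rule to carry over: electronic barrier less 2.2 kcal/mol gives the barrier in free energy, within 1.5 kcal/mol for at least four in five counted steps. Tried on this step: 80.5 kcal/mol with 2.2 kcal/mol taken off comes to 78.3 kcal/mol; the calculation gives 77.0 kcal/mol: 1.3 kcal/mol off, inside the margin; the margin is the greater distance from the median to an end of the range, so a step past the end nearer the median may still fall inside it.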